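In `CCC(=O)[CH2:5][c:8]1[n:9][o:7][c:1](=O)[o:4]1>>CCC(=O)[CH2:5][N:9]=[C:8]=[O:4].O=[C:1]=[O:7]` the new bond C5-N9 forms, and C5-C8 breaks, N9-O7 breaks and C1-O4 breaks. The reactant is `CCC(=O)Cc1noc(=O)o1`, and the two products are the isocyanate `CCC(=O)CN=C=O` and carbon dioxide, `O=C=O`. The step drawn here, read from left to right, is a loss of carbon dioxide from a dioxazolone to an isocyanate (the Lossen type).

The reactant holds a five-membered ring. Going round it, one meets C8, N9, O7, C1 and O4, and O4 is bonded back to C8. C1 carries a carbonyl oxygen outside the ring and is bonded to the two ring oxygens, O7 and O4. N9 has the ring as its sole surroundings: its neighbours are C8 and O7, and it bears no substituent. C8 carries one substituent outside the ring, the methylene carbon C5. C5 bears two hydrogens and stands next to a ketone carbonyl carbon, and the other side of that carbonyl carries an ethyl group. The reacting carbon C8 therefore has a methylene group on it, and the ketone stands one atom away from C8 along the chain.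

The account of the step can be read from the two sides of the arrow. C5-C8 breaks and the new bond C5-N9 forms, so the side chain moves from the ring carbon to the neighbouring ring nitrogen, with its ketone and its ethyl group as drawn on both sides. Seen from C5, one partner is exchanged: C8 in the reactant, N9 in the product, while the two hydrogens and the ketone carbonyl carbon stay in place. The ring opens in the same step at two places: N9-O7 breaks and C1-O4 breaks. Of the five ring atoms, N9, C8 and O4 stay with the side chain and form its isocyanate group, in which C8-O4 rises to a double bond. The remaining ring atoms, C1 and O7, leave with the carbonyl oxygen on C1 as carbon dioxide, and O7-C1 rises to a double bond.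

Energies are electronic, at B3LYP-D3(BJ)/def2-SVP in the gas phase, counted from the minimum at the reactant end of the path; how far a bond has come means the share made of its change in Wiberg bond order between the path's two ends. 37.7 kcal/mol is the barrier, -43.8 kcal/mol the reaction energy. The saddle point has C5-N9 at 2.20 Å (bond order 0.14), C5-C8 at 1.56 Å (bond order 0.83), N9-O7 at 1.92 Å (bond order 0.36) and C1-O4 at 2.21 Å (bond order 0.16). On the mean the four forming and breaking bonds have come 45% of their way at the saddle point; the 206 steps of its class computed alike show a median of 45%, eight of ten between 44% and 46%: this step lies at that median. These steps split at their median reaction energy, -46.1 kcal/mol: the more downhill half has its saddle points at a median of 45%, the other half at 45%: within a point of each other: in this class the two halves do not part; this step is of the less downhill half. Three classes computed alike, in the order of their median reaction energies, each with that median and with the median of how far the bonds have come at its saddle points: this step's own class, 206 steps: -46.1 kcal/mol, 45%; 91 steps of the kind a [4+2] cycloaddition of an alpha-oxoketene with a carbonyl compound to a 1,3-dioxin-4-one: -23.1 kcal/mol, 24%; 63 steps of the kind a retro-hetero-Diels-Alder loss of sulfur dioxide from a sultine to a diene: +7.4 kcal/mol, 56%. Within one point of the median of this step's class: there lie eight of ten or more of its steps, and so much a next step of the class has to allow for.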